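At the reactant end of the path stand the two partners of the reaction `C/[N+:8]([CH2-:5])=[CH:2]/C.COCC[C:1]#[CH:4]>>COCC[C:1]1=[CH:4][C@@H:2](C)[N:8](C)[CH2:5]1`. The step drawn here, read from left to right, is a 1,3-dipolar cycloaddition of an azomethine ylide to an alkyne.

Consider the azomethine ylide `C/[N+:8]([CH2-:5])=[CH:2]/C`. Its methylene end, C5, carries a formal negative charge. C5 is bonded to N8, which carries a formal positive charge and a methyl group. N8 is drawn with a double bond to C2, and C2 bears a hydrogen and a methyl group. The alkyne `COCC[C:1]#[CH:4]` has a terminal carbon, C4, with one hydrogen, joined by a triple bond to C1. C1 bears a chain of two methylene groups that ends in a methoxy group, and this chain stands on C1 on both sides of the arrow.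

The product `COCC[C:1]1=[CH:4][C@@H:2](C)[N:8](C)[CH2:5]1` is a five-membered ring of C1, C4, C2, N8 and C5. In that ring N8 and C5 carry no formal charge, and C2 is a stereocentre that holds its hydrogen and methyl group. Two bonds form, C2-C4 and C5-C1. C2-N8 is drawn double on the left and single on the right, and C4-C1 is drawn triple on the left and double on the right. The two new bonds join the two ends of the ylide to the two carbons of the alkyne, which leaves the questions of height and of timing open.

Some conventions apply to the numbers that come next: unless something else is named, barriers are counted from the complex of the two partners and given in electronic energy, in the gas phase, at B3LYP-D3(BJ)/def2-SVP, and the bond orders are of Wiberg's kind, in the IAO basis. The atoms to watch are the pair C2 and C4 and the pair C5 and C1. 2% of the way along the stretch of the path in which the bonds change, the electronic energy at B3LYP-D3(BJ)/def2-SVP in the gas phase lies 2.9 kcal/mol above the complex of the two partners; C2-C4 measures 2.80 Å (bond order 0.06), C5-C1 measures 2.84 Å (0.06).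

How high is the saddle point on this path? The calculation gives a barrier that comes to 5.7 kcal/mol above the complex of the two partners, in electronic energy at B3LYP-D3(BJ)/def2-SVP in the gas phase. Beside it stands a barrier that comes to 7.0 kcal/mol above the complex of the two partners, in electronic energy at ωB97M-V/def2-TZVP//B3LYP-D3(BJ)/def2-SVP in the gas phase.

Where does the transition state lie? The transition state lies at 30% of the stretch of the path in which the bonds change. How far have the two forming bonds come there? Early or late is judged here by the bond orders: on average the two forming bonds have come 21% of their way at the transition state (early under 40%, late over 60%), which makes it early; the place on the way, in per cent of the stretch, is a second measure. Which of C5-C1 and C2-C4 has come further at that saddle point? At the transition state, C5-C1 and C2-C4 are about equally far along.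

The path runs in one stage. Do C2-C4 and C5-C1 change together or one after the other? Along the path C5-C1 and C2-C4 change together.

The next place to read the distances C2-C4 and C5-C1 lies beyond the saddle point. 49% of the way along the stretch of the path in which the bonds change, the electronic energy at B3LYP-D3(BJ)/def2-SVP in the gas phase lies 0.8 kcal/mol above the complex of the two partners; C2-C4 measures 2.24 Å (bond order 0.46), C5-C1 measures 2.25 Å (0.47).

The point at 49% of that stretch is not the path's end: its energy stands 79.6 kcal/mol above the minimum at the product end of the path. For the whole step the calculation finds a reaction energy that comes to -78.8 kcal/mol between the minima at the two ends of the path, in electronic energy at B3LYP-D3(BJ)/def2-SVP in the gas phase.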